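What has to be made and broken in `C[C:1](C)=[CH:4][CH2:2][O:3][S@:7](=O)C#N>>C[C:1](C)([CH:4]=[CH2:2])[S:7](=O)(C#N)=[O:3]`, and how high is the barrier of this step?

C1-S7 has to be made and C2-O3 has to be broken. As drawn, from left to right, this step is a [2,3] rearrangement of an allyl sulfinate to an allyl sulfone. Let us read the reactant patiently, atom by atom. C1 is an alkene carbon bearing two methyl groups, and a double bond joins it to C4, which bears one hydrogen. C4 is bonded to the methylene carbon C2, and C2 carries O3. O3 links this carbon chain to S7, a stereocentre as drawn, which bears a doubly bonded oxygen and a cyano group. At the saddle point the reacting atoms C1, C4, C2, O3 and S7 form a ring of five atoms. C1-C4 drops to a single bond, C4-C2 rises to a double bond, and O3-S7 rises to a double bond. In the product `[CH2:2]=[CH:4][C:1](C)(C)[S:7](=O)(=[O:3])C#N`, C1 is a quaternary carbon bonded to S7, C2 is a terminal methylene end, and S7 is a sulfone sulfur with two doubly bonded oxygens.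

On geometries from B3LYP-D3(BJ)/def2-SVP throughout: electronic energies in the gas phase, with barriers from the reactant at its lowest located minimum. At B3LYP/def2-SVP this step's barrier is 35.5 kcal/mol, at B3LYP-D3(BJ)/def2-SVP 34.8 kcal/mol: a move by -0.7 kcal/mol. In its class the 98 steps computed alike have a median move of -1.2 kcal/mol; eight of ten are found in the span from -2.2 kcal/mol to +0.3 kcal/mol: this step lies inside that span. A median move of -1.2 kcal/mol is less than the scatter around it: the allowance counts for more than the median; on a next step computed alike the B3LYP/def2-SVP barrier and the class's median together estimate the barrier that B3LYP-D3(BJ)/def2-SVP would give, allowance 1.5 kcal/mol: among the steps counted the allowance covered eight of ten or more. Taken as it is, this step's barrier at B3LYP/def2-SVP misses the one at B3LYP-D3(BJ)/def2-SVP by 0.7 kcal/mol; the sum comes to 34.3 kcal/mol with the median, 0.5 kcal/mol away: within the allowance. This step is itself among the 98 steps counted.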